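Question: how high is the barrier of the step `COC(=O)[C:2]#[N+:1][N-:7]C.[CH2:6]=[CH2:4]>>COC(=O)[C:2]1=[N:1][N:7](C)[CH2:4][CH2:6]1` at each level of theory used on its optimised structures, and what does going to each level do to it?

The bonds to be made are C2-C6 and N7-C4, and no bond breaks outright. C6-C4 drops to a single bond. C2-N1 is drawn triple in the reactant and double in the product. The ester group stays on C2 and the methyl group on N7. In the reactant N1 carries a formal positive charge and N7 a formal negative one; the product has neither. C2 binds C6 and N7 binds C4, so a ring closes, and the drawn product holds it as five atoms: C2, N1, N7, C4 and C6. As drawn, from left to right, this step is a 1,3-dipolar cycloaddition of a nitrile imine to an alkene.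

At the saddle point the reacting atoms form a ring of five atoms. That saddle point and the minima on both sides were optimised at B3LYP-D3(BJ)/def2-SVP in the gas phase. Every other level is a single point on those geometries: the structures stay as they are and only the energy is worked out anew. Two questions are open. What does going to each other level do to the barrier? And how high does the barrier stand at each?

Energies are given in electronic energy at B3LYP-D3(BJ)/def2-SVP in the gas phase and a barrier is counted from the separated molecules, unless something else is named.

The first other level keeps the basis set and leaves out the dispersion term. At B3LYP-D3(BJ)/def2-SVP, in electronic energy, the D3(BJ) dispersion term lowers the barrier, counted from the separated molecules, by 5.3 kcal/mol. The second other level differs in both functional and basis set. In electronic energy in the gas phase, the change from B3LYP-D3(BJ)/def2-SVP to M06-2X/def2-TZVP//B3LYP-D3(BJ)/def2-SVP raises the barrier, counted from the separated molecules, by 6.1 kcal/mol.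

With the shifts told, the barriers themselves come next. For the closure of the ring, on the geometries optimised at B3LYP-D3(BJ)/def2-SVP, the saddle point's and those of the minima on both sides, the barrier in electronic energy above the separated molecules in the gas phase comes to 1.7 kcal/mol at B3LYP-D3(BJ)/def2-SVP, 7.0 kcal/mol at B3LYP/def2-SVP and 7.8 kcal/mol at M06-2X/def2-TZVP.

Then there is a second starting point, the complex of the two partners. How high is the saddle point above it? The climb comes out as a barrier of 6.0 kcal/mol at B3LYP-D3(BJ)/def2-SVP in the gas phase, in electronic energy, above the complex of the two partners. Counted from the complex of the two partners the barrier in electronic energy at B3LYP-D3(BJ)/def2-SVP in the gas phase is 4.3 kcal/mol higher than counted from the separated molecules. Keep basis-set superposition in mind: with a double-zeta basis, partners that sit close use each other's basis functions, so the complex and the saddle point both come out a few kcal/mol too low relative to the separated molecules.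

What does the whole step come to, from one side to the other? The calculation has a -69.6 kcal/mol reaction energy at B3LYP-D3(BJ)/def2-SVP in the gas phase, in electronic energy, between the separate, relaxed molecules of the two sides. Next comes a -64.0 kcal/mol reaction energy at B3LYP/def2-SVP//B3LYP-D3(BJ)/def2-SVP in the gas phase, in electronic energy, between the separate, relaxed molecules of the two sides, and then a -70.5 kcal/mol reaction energy at M06-2X/def2-TZVP//B3LYP-D3(BJ)/def2-SVP in the gas phase, in electronic energy, between the separate, relaxed molecules of the two sides.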